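The bonds to make and the bonds to give up can all be read from the labels of the drawn reaction, `c1ccc([N+:3](=[CH2:9])[O-:8])cc1.CC/[CH:6]=[CH:1]/C=O>>CC[C@@H:6]1[O:8][N:3](c2ccccc2)[CH2:9][C@H:1]1C=O`. The step drawn here, read from left to right, is a 1,3-dipolar cycloaddition of a nitrone to an alkene. C9-C1 and O8-C6 are the two bonds that form. C9-N3 drops to a single bond, and C1-C6 drops to a single bond. Nothing is drawn as broken: every atom of both molecules stays in the product.

The nitrone is the molecule on the left. Its N3 carries a phenyl ring, is double-bonded to the methylene end C9, and is single-bonded to O8. As drawn, N3 bears a positive charge and O8 a negative one. The second molecule is an unsaturated aldehyde with a trans double bond between C1 and C6. C1 carries the aldehyde group and C6 carries an ethyl group, and each of these two carbons also holds one hydrogen. The new C9-C1 bond ties the methylene carbon to the carbon with the aldehyde group, and the new O8-C6 bond ties the nitrone oxygen to the carbon with the ethyl group.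

The saddle point of the calculation is endo, with the aldehyde's carbonyl group s-cis to the C1-C6 double bond, and there the reacting atoms form a ring of five atoms. The product has a new five-membered ring made of O8, N3, C9, C1 and C6, with no formal charge on N3 or O8, and C1 and C6 are now stereocentres.

Barriers from the complex of the two partners, in electronic energy, in the gas phase, on geometries optimised at B3LYP-D3(BJ)/def2-SVP. A complex of the two molecules lies 8.1 kcal/mol below them at B3LYP-D3(BJ)/def2-SVP, and the saddle point 1.1 kcal/mol below them: counted from the separated molecules the barrier would be negative, so the barriers here count from the complex. The depth of the complex is no sharp number here: in a double-zeta basis close partners borrow each other's basis functions, and that lowers both the complex and the transition state by a few kcal/mol against the separated molecules. This step's barrier reads 7.0 kcal/mol at B3LYP-D3(BJ)/def2-SVP and 9.4 kcal/mol at ωB97M-V/def2-TZVP, a move by +2.4 kcal/mol. Among the 386 steps of its class computed alike the median move is +2.8 kcal/mol; between +1.4 kcal/mol and +4.1 kcal/mol lie eight of ten: this step lies inside that span. In eight of ten or more of these steps the class's median, added to the barrier at B3LYP-D3(BJ)/def2-SVP, gave the barrier at ωB97M-V/def2-TZVP to within 1.4 kcal/mol: on a next step of the class computed alike allow for that much. For this step the sum is 9.8 kcal/mol and the barrier at ωB97M-V/def2-TZVP 9.4 kcal/mol: 0.4 kcal/mol apart, within the allowance; with nothing added the two barriers lie 2.4 kcal/mol apart; this step is itself among the 386 steps counted.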